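`C[CH:2](N)[N:6]=[C:1](O)O.[O:4]=[CH2:8]`

Three bonds have to be made or broken: C1-C8 forms, O4-H2 forms and C2-H2 breaks. Three more change their drawn order: C1-N6 drops to a single bond, C2-N6 rises to a double bond and C8-O4 drops to a single bond. The hydrogen H2 has to travel from C2 of `C[CH:2](N)[N:6]=[C:1](O)O` to O4 of `[CH2:8]=[O:4]`, while C8 of `[CH2:8]=[O:4]` attaches to C1. The product is `C/[C:2](N)=[N:6]\[C:1](O)(O)[CH2:8][OH:4]`. At the saddle point, the reacting atoms C1, N6, C2, H2, O4 and C8 form a ring of six atoms.

The saddle point and the minima on both sides were optimised at B3LYP-D3(BJ)/def2-SVP, in the gas phase. Every other level is a single point on those geometries. A sceptic has two things to ask. How high is the barrier at the level of the geometry itself? And how far does that number differ at other levels?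

What, to begin with, does an energy mean in this text? The level is B3LYP-D3(BJ)/def2-SVP in the gas phase and the energies are given in electronic energy, unless something else is named; a barrier is counted from the separated molecules. The optimised structures yield a barrier in electronic energy above the separated molecules at B3LYP-D3(BJ)/def2-SVP in the gas phase that comes to 43.7 kcal/mol.

Is that number tied to its level? The next level to ask is B3LYP/def2-SVP, and its single point gives a barrier in electronic energy above the separated molecules at B3LYP/def2-SVP//B3LYP-D3(BJ)/def2-SVP in the gas phase that comes to 48.9 kcal/mol. Going from B3LYP-D3(BJ)/def2-SVP to B3LYP/def2-SVP//B3LYP-D3(BJ)/def2-SVP, in electronic energy in the gas phase, raises the barrier, counted from the separated molecules, by 5.1 kcal/mol.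

One level remains. What does its single point say? It comes out with a barrier in electronic energy above the separated molecules at ωB97M-V/def2-TZVP//B3LYP-D3(BJ)/def2-SVP in the gas phase that comes to 52.3 kcal/mol. Going from B3LYP-D3(BJ)/def2-SVP to ωB97M-V/def2-TZVP//B3LYP-D3(BJ)/def2-SVP, in electronic energy in the gas phase, raises the barrier, counted from the separated molecules, by 8.5 kcal/mol.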